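`C[N+:9]([C-:2](c1cccc(Cl)c1)[CH:7]=[CH2:1])=[CH2:8]>>C[N:9]1[C:2](c2cccc(Cl)c2)=[CH:7][CH2:1][CH2:8]1`

`C[N+:9]([C-:2](c1ccccc1F)[CH:7]=[CH2:1])=[CH2:8]>>C[N:9]1[C:2](c2ccccc2F)=[CH:7][CH2:1][CH2:8]1`

Each of the two reactions drawn here, read from left to right, is a 1,5-electrocyclisation of a C-vinyl azomethine ylide.

One change separates the two drawings: the aryl ring on C2 is a 3-chlorophenyl group in the 3-chlorophenyl member and a 2-fluorophenyl group in the 2-fluorophenyl member. The chlorine stands meta to the ring carbon bonded to C2, and the fluorine stands ortho to it. Each reactant is overall neutral, with a formal plus on N9 and a formal minus on C2. N9 carries a methyl group, a double bond to the methylene end C8 and a single bond to C2. C2 also carries a vinyl group, with C7 joined to the methylene end C1. In both members, C8-C1 forms between those two methylene ends, and no bond breaks as drawn. C7-C1 drops to a single bond, C2-C7 rises to a double bond, and N9-C8 drops to a single bond. The changed group sits on C2, which takes on no new neighbour: C2 lies two bonds from C1 by way of C7, and two bonds from C8 by way of N9. Each product is neutral and holds a five-membered ring with one nitrogen in it. The ring runs N9, C2, C7, C1, C8, with the aryl ring on C2 and the methyl group on N9.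

Both members' barriers are counted from the reactant at its lowest located minimum; no structure is optimised anew for the other kind of energy: geometries and harmonic frequencies are those of B3LYP-D3(BJ)/def2-SVP; the level and the medium stay the same throughout: B3LYP-D3(BJ)/def2-SVP, in the gas phase; a gap is called only where it is larger than 1.0 kcal/mol; for the free energies every molecule counts as an ideal gas at 1 atm and 298.15 K.

In electronic energy the barrier is 10.8 kcal/mol for the 3-chlorophenyl member and 12.0 kcal/mol for the 2-fluorophenyl member; between the two lies a gap of 1.2 kcal/mol, the 3-chlorophenyl member being the lower.

For the 3-chlorophenyl member the barrier in free energy is 10.3 kcal/mol, for the 2-fluorophenyl member it is 11.7 kcal/mol, a gap of 1.4 kcal/mol with the 3-chlorophenyl member as the lower.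

From electronic energy to free energy the 3-chlorophenyl member's barrier moves by -0.5 kcal/mol and the 2-fluorophenyl member's by -0.3 kcal/mol; with its sign, as the 2-fluorophenyl member's barrier less the 3-chlorophenyl member's, the gap reads +1.2 kcal/mol and then +1.4 kcal/mol: a move of 0.2 kcal/mol.

Among 123 counted pairs that 79 reactions of the class form, barriers move by 0.3 kcal/mol in the median, gaps by 0.3 kcal/mol, each taken without its sign; in eight of ten pairs the gap moves by 0.6 kcal/mol at most; among the 61 pairs with a called gap in electronic energy the order is the same in free energy for 58, the other way round for none and too close to call for 3; this pair is among those counted.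

Should a further pair of this class come up, the gap in free energy is usually found within 0.6 kcal/mol of the gap in electronic energy; against a gap's 0.3 kcal/mol, a barrier's own median move is 0.3 kcal/mol: no more; none of these numbers says how accurate the harmonic treatment is.

This pair's gap moves by 0.2 kcal/mol, within the 0.6 kcal/mol that eight of ten keep; the 3-chlorophenyl member has the lower barrier in electronic energy and in free energy alike: the order holds.

How often such an estimate holds was counted on some computed cases of the class; for further cases it may hold less often.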